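`CC(C)(C)[C:8](/[CH:7]=[N:6]/C)=[CH:4]/[O:9][C:1](C)=O>>CC(C)(C)/[C:8](=[CH:7]/[N:6](C)[C:1](C)=O)[CH:4]=[O:9]`

`C/[N:6]=[CH:7]/[C:8]([N+](=O)[O-])=[CH:4]\[O:9][C:1](C)=O>>C[N:6](/[CH:7]=[C:8](/[N+](=O)[O-])[CH:4]=[O:9])[C:1](C)=O`

The two reactions shown share their class: either one, taken from left to right as drawn, is a 1,5-shift of an acyl group from oxygen to nitrogen.

Same in both members: an open chain of N6, C7, C8, C4 and O9, a methyl group on N6, and an acetyl group whose carbonyl carbon is C1. Left-hand side, for the tert-butyl member and the nitro member alike: one molecule, with the acetyl group on O9. Right-hand side: one molecule again, an isomer of the left-hand one, with the acetyl group on N6 and with C4 as an aldehyde carbon. Bond ledger, told once for both: N6-C1 forms and O9-C1 breaks. C7-C8 rises to a double bond, and so does C4-O9. N6-C7 drops to a single bond, and so does C8-C4.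

The group that changes stands on C8 on both sides: tert-butyl, bonded through its central carbon, in the tert-butyl member; nitro, bonded through its nitrogen, in the nitro member. So it stands on an atom with two changing bonds, C7-C8 and C8-C4. From C1 it is three bonds off on each side: through C4 and O9 on the left, through C7 and N6 on the right.

Which member has the lower, that is the more negative, reaction energy is said only for differences above 1.0 kcal/mol; the same structures, those optimised at B3LYP-D3(BJ)/def2-SVP, are used at both levels; a reaction energy is, for both members, the difference between the reactant and the product, each at its lowest located minimum, left-hand side subtracted from right-hand side; neither the kind of energy nor the medium changes: each number is an electronic reaction energy in the gas phase.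

At B3LYP-D3(BJ)/def2-SVP the tert-butyl member shows a reaction energy of -6.2 kcal/mol, the nitro member one of -14.1 kcal/mol; the two differ by 7.9 kcal/mol, with the nitro member the lower.

Taken at ωB97M-V/def2-TZVP, the reaction energy is -5.0 kcal/mol in the tert-butyl member's case and -11.0 kcal/mol in the nitro member's, so that the nitro member lies 6.0 kcal/mol lower.

On paper, the nitro member's reaction forwards and the tert-butyl member's backwards add up to an exchange, whose energy is the nitro member's reaction energy less the tert-butyl member's.

Putting ωB97M-V/def2-TZVP in place of B3LYP-D3(BJ)/def2-SVP shifts the tert-butyl member's reaction energy by +1.2 kcal/mol and the nitro member's by +3.1 kcal/mol: the difference goes from -7.9 kcal/mol to -6.0 kcal/mol, a change of 1.9 kcal/mol.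

For this class the count runs over 171 pairs, which draw on 150 reactions: a reaction energy shifts by 2.7 kcal/mol in the median, a difference by 0.5 kcal/mol (sizes only); eight in ten differences change by 1.4 kcal/mol at most; a lower member can be named at B3LYP-D3(BJ)/def2-SVP in 109 pairs: at ωB97M-V/def2-TZVP the same member is lower in 96, the other in 1, and the call is too close in 12; this pair was itself counted for the class.

Given a further pair from this class, the difference at ωB97M-V/def2-TZVP can be put equal to the one at B3LYP-D3(BJ)/def2-SVP, a rule that is off by 1.4 kcal/mol or less eight times out of ten; the lower member stays the lower in 96 of 109 pairs that can be ranked; one reaction energy alone shifts by 2.7 kcal/mol in the median, at least double the 0.5 kcal/mol of a difference; the counts compare one setting with the other and give no verdict on either level.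

For this pair the rule is off by 1.9 kcal/mol, a miss outside the 1.4 kcal/mol that covers eight pairs in ten; at B3LYP-D3(BJ)/def2-SVP as at ωB97M-V/def2-TZVP, the lower reaction energy belongs to the nitro member.

How often such an estimate holds was counted on some computed cases of the class; for further cases it may hold less often.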